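`CSc1sc(-c2nc(C)no2)c2c1[C:4](=[O:7])CC(C)(C)C2.[IrH+:6]<-1<-2<-3<-45(<-[c]6(C)[c-]4(C)[c]3(C)[c]2([c]16C)C)<-[NH2:5]CC[N:3]5S(C)(=O)=O`

The fused thiophene keeps its methylthio group and its methyl oxadiazole on both sides of the step. The ring carbon with the pair of methyl groups stays untouched, and the metal keeps its ring and the sulfonyl group on N3. I write the step down: `CSc1sc(-c2nc(C)no2)c2c1[C:4](=[O:7])CC(C)(C)C2.[IrH+:6]<-1<-2<-3<-45(<-[c]6(C)[c-]4(C)[c]3(C)[c]2([c]16C)C)<-[NH2:5]CC[N:3]5S(C)(=O)=O>>CSc1sc(-c2nc(C)no2)c2c1[C@H:4]([OH:7])CC(C)(C)C2.[Ir+:6]<-1<-2<-3<-45(<-[c]6(C)[c-]4(C)[c]3(C)[c]2(C)[c]16C)[NH:5]CC[N:3]5S(=O)(C)=O`. OrbMol v2 (a neural network potential) produced energies and coordinates. I start with the metal. Arrows in the drawing mark ligand atoms that lend electrons to the metal, and arrows from neighbouring carbons stand for one side-on hold. At the start Ir6 carries pentamethylcyclopentadienyl and a mesylated ethylenediamine. The charges drawn on the metal and on its ring cancel, and the complex is neutral. H6 sits on Ir6, and H5 sits on N5. On the left C4 is a ketone carbon with O7 doubly bonded; on the right it is an alcohol carbon with a drawn configuration. At the start and at the end the two molecules make up one complex. The step is the reduction of a carbonyl group by an iridium hydride and the amine bound beside it. Now the atoms that move. By the drawing, C4-H6 and O7-H5 form, and Ir6-H6 and N5-H5 break. The drawing leaves things open, and I put them as questions. Do both hydrogens travel together, or does H6 go first? How does the aromatic ring on C4 sit against the ring on the metal? What does the step cost? I take the bonds that break first. Ir6-H6 is 1.59 Å before the step and 1.87 Å in the transition state. N5-H5 is 1.02 Å before the step and 1.21 Å at the transition state. At the saddle point the hydride lies nearer to carbon than to the metal but still bridges both, and the proton is on the move. Then the bonds that form. C4-H6 passes from 1.26 Å in the transition structure to 1.10 Å after the step. O7-H5 is 0.97 Å after the step. The saddle-point length of O7-H5 is left out, as the method fixes it less well. Next the old carbonyl. O7-C4 passes from 1.23 Å through 1.33 Å at the saddle to 1.42 Å. Then the chelate around the metal. Before the step Ir6-N5 is 2.15 Å, at the transition state 2.10 Å, after the step 1.94 Å. At the saddle point Ir6-N3 reads 2.08 Å; it is 2.11 Å before the step and 2.04 Å after the step. I follow the path of the proton. At the saddle point the angle N5-H5-O7 comes to 163°. Last comes the orientation of the partners. The aromatic ring on C4 faces the ring ligand of Ir6, and the opposite arrangement was not computed. Now the energies. OrbMol v2 approximates ωB97M-V/def2-TZVPD, and a small network taught at that level on similar steps corrected the electronic energies. Zero-point energy is left out of the electronic energies, while a hydrogen moves in this step. Gas-phase electronic energy is meant, measured from the starting minimum. The step carries an activation barrier of 28.4 kcal/mol. The start is one located arrangement of the partners, in one conformer, which need not be the lowest. The end lies 13.8 kcal/mol above the start.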